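Read `CC(C)(C)[S@:9](=[O:1])[S:7][CH2:6]C#N>>CC(C)(C)[S:9][OH:1].N#C[CH:6]=[S:7]` and you have the bonds: H6-O1 has to be made, H6-C6 and S7-S9 have to be broken. The step drawn here, read from left to right, is a syn elimination of a thiosulfinate over five centres, giving a thiocarbonyl compound and a sulfenic acid. What are you starting from? One molecule, `CC(C)(C)[S@:9](=[O:1])[S:7][CH2:6]C#N`. S9 is a stereocentre as drawn, and it bears three things: the tert-butyl group, O1 on a double bond, and S7. What hangs on S7? C6, a carbon that carries the cyano group, H6 and a second hydrogen. Where does H6 go? It passes from C6 to O1, and at the saddle point the reacting atoms form a ring of five atoms. What do you have at the end of the step? Two molecules. In `CC(C)(C)[S:9][OH:1]`, S9-O1 drops to a single bond, and S9 now bears the tert-butyl group and O1 alone. In `N#C[CH:6]=[S:7]`, C6-S7 rises to a double bond, and C6 is left with one hydrogen. Counted from the reactant at its lowest located minimum: electronic energies, gas phase, geometries from B3LYP-D3(BJ)/def2-SVP throughout. At B3LYP/def2-SVP this step's barrier is 13.8 kcal/mol, at B3LYP-D3(BJ)/def2-SVP 14.5 kcal/mol: a move by +0.7 kcal/mol. Computed alike, 96 steps of its class show a median move of +0.7 kcal/mol; eight of ten moves range from +0.1 kcal/mol to +1.9 kcal/mol: this step lies inside that span. The allowance is larger than the size of the class's median move, +0.7 kcal/mol, and carries more weight; for a next step of this class computed alike, add the class's median to its barrier at B3LYP/def2-SVP and allow 1.2 kcal/mol either way for the barrier at B3LYP-D3(BJ)/def2-SVP: for eight of ten or more of the counted steps the allowance was enough. Taken as it is, this step's barrier at B3LYP/def2-SVP misses the one at B3LYP-D3(BJ)/def2-SVP by 0.7 kcal/mol; the sum comes to 14.5 kcal/mol with the median, 0.0 kcal/mol away: within the allowance. The 96 steps counted include this step. A basis as small as def2-SVP describes oxidised sulfur poorly. This step's barrier is better taken from ωB97M-V/def2-TZVP, which on the same geometries gives 22.9 kcal/mol.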